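The step to examine is this one: `CCC[N+:5]([B-:2](F)(F)[CH2:9][CH:1]=[CH2:6])=[CH2:7]>>CCC[N:5]([B:2](F)F)[CH2:7][CH2:6][CH:1]=[CH2:9]`. What sits on the reacting atoms? B2 carries two fluorine atoms and an allyl chain, attached through C9. N5 carries a propyl group, is bonded to B2 and is double-bonded to the methylene carbon C7. As drawn, boron has a formal negative charge and nitrogen a formal positive charge.

The step drawn here, read from left to right, is a transfer of the allyl group from boron to the imine carbon within the adduct of an allylborane with an imine, over a ring of six, giving an aminoborane.

What has to change? C6-C7 forms, joining the end of the allyl chain to the methylene carbon, and C9-B2 breaks. C1-C9 rises to a double bond, while C6-C1 and N5-C7 each drop to a single bond. Does the path pass through an intermediate, or over one saddle point alone? In the calculation, the path has a single stage. The structure at the top has a single imaginary frequency of 469i cm-1, and its ring of six atoms lies roughly as in the boat form of cyclohexane.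

How long are the two bonds there? The optimised structure has lengths of 2.13 Å for C6-C7 and 1.92 Å for C9-B2 at the transition state. What are those distances to be set against? The ends of the path supply a C9-B2 distance of 1.63 Å at the reactant end of the path and a C6-C7 distance of 1.54 Å at the product end of the path.

Lengths alone leave the progress of each bond open, and bond orders are the next thing to ask about: bond orders are Wiberg bond orders in the IAO basis and charges are IAO charges, at B3LYP-D3(BJ)/def2-SVP. How far has each bond come? The saddle point carries C6-C7 with a bond order of 0.43 at the transition state and C9-B2 with a bond order of 0.51. Here C6-C7 has made 43% of its change in bond order, and C9-B2 has made 40% of its change in bond order. Is one of them ahead? In the calculation, at the transition state, C6-C7 and C9-B2 are about equally far along. Where does the structure lie between reactant and product? Computed progress places it clearly: the saddle point is central.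

Does charge shift on the methylene carbon by this point? The calculation has -0.05 e on C7 at the reactant end of the path and -0.10 e on C7 at the transition state.

How high is the saddle point, and how much does the answer depend on the method? For the energies, unless the sentence names something else, read every energy as electronic energy at M06-2X/def2-TZVP on geometries from B3LYP-D3(BJ)/def2-SVP in the gas phase and every barrier as measured from the reactant at its lowest located minimum. Across the methods, the barrier in electronic energy above the reactant at its lowest located minimum in the gas phase, always with the saddle point and the minima on both sides as optimised at B3LYP-D3(BJ)/def2-SVP, comes to 11.2 kcal/mol at B3LYP-D3(BJ)/def2-SVP, 12.7 kcal/mol at B3LYP/6-31G(d), 14.7 kcal/mol at M06-2X/6-311+G(d,p), 15.0 kcal/mol at ωB97X-D/def2-TZVP and 14.4 kcal/mol at M06-2X/def2-TZVP. What does a surrounding continuum do to that height? In one case, going from the gas phase to the SMD (solvation model based on density) continuum model of acetonitrile at B3LYP-D3(BJ)/def2-SVP, in electronic energy, raises the barrier, counted from the reactant at its lowest located minimum, by 3.7 kcal/mol. In another, going from the gas phase to the SMD (solvation model based on density) continuum model of toluene at B3LYP-D3(BJ)/def2-SVP, in electronic energy, raises the barrier, counted from the reactant at its lowest located minimum, by 1.7 kcal/mol.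

Where does the step end? The calculation gives a reaction energy of -25.9 kcal/mol at M06-2X/def2-TZVP//B3LYP-D3(BJ)/def2-SVP in the gas phase, in electronic energy, between the reactant and the product, each at its lowest located minimum.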